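`CO[C:5](=[O:9])[CH-:4][N+:8]#[C:2]c1c(F)c(F)c(F)c(F)c1F`

Which bonds have to change when this open chain closes to a ring?

Let us go through it patiently, with the drawing in front of us. One bond has to be made, C2-O9, in this step: `CO[C:5](=[O:9])[CH-:4][N+:8]#[C:2]c1c(F)c(F)c(F)c(F)c1F>>CO[c:5]1[o:9][c:2](-c2c(F)c(F)c(F)c(F)c2F)[n:8][cH:4]1`. No bond breaks outright, yet the drawn bonds around the new link are rearranged. C5-O9 drops to a single bond, C4-C5 rises to a double bond, and C2-N8, drawn triple on the left, stands in the ring on the right.

As drawn, from left to right, this step is a ring closure of a C-acyl nitrile ylide to an oxazole.

Now read the left-hand side atom by atom. C4 bears the formal negative charge and its one hydrogen, and N8 bears the formal positive charge. C2 carries the aromatic ring with five fluorine atoms, and it keeps that ring throughout. C5 belongs to the ester group: it is double-bonded to O9 and single-bonded to C4 and to the methoxy oxygen. The atoms run in a chain, C2, N8, C4, C5, O9, and joining the two ends of that chain closes the ring. On the right-hand side, O9 sits between C5 and C2, and N8 sits between C2 and C4.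

The oxazole on the right is a five-membered ring.

So much can be read from the drawing alone; the rest needs the calculation. For the energies, what follows is electronic energy at B3LYP-D3(BJ)/def2-SVP in the gas phase, with each barrier counted from the minimum at the reactant end of the path, wherever nothing else is named. For the bonds, charges are IAO charges and bond orders are Wiberg bond orders in the IAO basis.

Along the path the bonds change in one stage.

Now walk along the path with your eye on the new link. Look at C2-O9 here: once 3% of the stretch of the path in which the bonds change lies behind, the electronic energy at B3LYP-D3(BJ)/def2-SVP in the gas phase has come to 6.3 kcal/mol above the minimum at the reactant end of the path; C2-O9 measures 2.57 Å (bond order 0.10).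

Where does the transition state lie? The transition state is reached at 45% of the stretch of the path in which the bonds change.

How high does it stand? The climb comes out as an 8.0 kcal/mol barrier at B3LYP-D3(BJ)/def2-SVP in the gas phase, in electronic energy, above the minimum at the reactant end of the path. Beside it stands a 6.9 kcal/mol barrier at ωB97M-V/def2-TZVP//B3LYP-D3(BJ)/def2-SVP in the gas phase, in electronic energy, above the minimum at the reactant end of the path.

How far has C2-O9 come at that saddle point? At the transition state the forming bond stands at 22% of its change in bond order; under 40% counts as early and over 60% as late, so it is early; the per cent of the stretch measures something else, the place on the way.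

Where along the stretch does C2-O9 reach the middle of its change? C2-O9 has made half of its change by 68% of the stretch of the path in which the bonds change.

Now turn to C2 and O9 once more: once 77% of the stretch of the path in which the bonds change lies behind, the electronic energy at B3LYP-D3(BJ)/def2-SVP in the gas phase has come to 1.4 kcal/mol above the minimum at the reactant end of the path; C2-O9 measures 1.75 Å (bond order 0.67).

The point at 77% of that stretch is not the path's end: its energy stands 21.9 kcal/mol above the minimum at the product end of the path. The calculation gives a reaction energy of -20.5 kcal/mol at B3LYP-D3(BJ)/def2-SVP in the gas phase, in electronic energy, between the minima at the two ends of the path.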